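Which bonds have to be made and broken in `COC(=O)[C@H:1]([CH3:2])[N+:7](C)(C)[O-:5]>>COC(=O)[CH:1]=[CH2:2].C[N:7](C)[OH:5]`, between which named atoms, and what molecules stand on each side? The step drawn here, read from left to right, is a Cope elimination. One bond is new on the product side: H2-O5 forms. Two bonds are gone: H2-C2 breaks, and C1-N7 breaks. C2-C1, a single bond in the reactant, rises to a double bond in the product. The reactant side holds one molecule, `COC(=O)[C@H:1]([CH3:2])[N+:7](C)(C)[O-:5]`, which is an amine oxide and a methyl ester. N7 bears a formal positive charge, and O5, bonded to it, bears a formal negative charge. Two methyl groups stand on N7. The methyl ester group stands on C1, which is a stereocentre as drawn. C2 is the carbon of a methyl group, and H2 is one of its three hydrogens. C1-N7 is the bond that links the two parts of the reactant, and with its loss the product side holds two molecules. One of them is `[CH2:2]=[CH:1]C(=O)OC`, methyl acrylate, in which C1 and C2 are the alkene carbons, C2 is a methylene end, and the stereocentre is gone. The other is `C[N:7](C)[OH:5]`, a neutral hydroxylamine, in which O5 and H2 make up the hydroxyl group on N7 and neither formal charge remains. The class is one in which one molecule becomes two; geometries, harmonic frequencies and energies are all computed at B3LYP-D3(BJ)/def2-SVP in the gas phase; both reaction energies are differences between the separate, relaxed molecules of the two sides, product side less reactant side; 298.15 K, every species an ideal gas at 1 atm. For this step the calculation gives a reaction energy of 5.7 kcal/mol in electronic energy and of -10.4 kcal/mol in free energy: its correction is -16.1 kcal/mol. The entropy term alone comes to -13.5 kcal/mol: two molecules move and turn freely where one did, and what was vibration is now free motion; zero-point energy and thermal enthalpy make up the other -2.6 kcal/mol of the correction. Class aside, over 8,144 computed steps in which one molecule becomes two, none larger than 24 non-hydrogen atoms, around a median of -15.1 kcal/mol, four in five of the corrections lie from -17.1 kcal/mol to -13.3 kcal/mol; a step of an unknown class can go by this: take 15.1 kcal/mol off its electronic reaction energy, give or take 2.0 kcal/mol. The margin is too narrow for some kinds of splitting, though, which take off about 18 kcal/mol. Set apart as this class, 66 counted steps show a median correction of -17.1 kcal/mol, with -18.4 kcal/mol to -16.2 kcal/mol for four in five; this step's own correction lies over that range. The class's rule gives a further step's reaction energy in free energy as its electronic reaction energy less 17.1 kcal/mol, give or take 1.3 kcal/mol, as far as that range reaches from the median; what the margin covers is the correction's spread, not the error of a reaction energy. For this step the count of molecules alone leads to -9.4 kcal/mol, the calculation to -10.4 kcal/mol: a gap of 1.0 kcal/mol, inside the count's margin of 2.0 kcal/mol. The class's rule yields 5.7 kcal/mol less 17.1 kcal/mol, that is -11.4 kcal/mol, and leaves 1.0 kcal/mol to the computed -10.4 kcal/mol: inside the class's margin of 1.3 kcal/mol; of the two rules neither lands nearer; since the class's margin is the longer side of the class's range, a step beyond the end nearer the median can still lie inside that margin.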